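`O=[C:7]=[C:5](Cl)Cl.CC(C)([Si](C)(C)C)[C:3]#[CH:6]`

The bonds to make are C5-C3 and C7-C6, and the bonds to give up are one of the two in C5-C7 and one of the three in C6-C3: `O=[C:7]=[C:5](Cl)Cl.CC(C)([Si](C)(C)C)[C:3]#[CH:6]>>CC(C)([Si](C)(C)C)[C:3]1=[CH:6][C:7](=O)[C:5]1(Cl)Cl`. As drawn, from left to right, this step is a [2+2] cycloaddition of a ketene with an alkyne to a cyclobutenone. On the left stand two molecules. The ketene is a short chain of oxygen, C7 and C5, with a double bond on each side of C7, and C5 carries two chlorine atoms. The alkyne is terminal: C6 carries one hydrogen, and C3 carries a carbon that bears two methyl groups and a trimethylsilyl group, with the silicon bonded directly to that carbon. On the right stands one molecule with a ring of four carbon atoms. C5-C3 is a new bond that joins the carbon with the two chlorines to the alkyne carbon with the side chain. C7-C6 is a new bond that joins the carbonyl carbon to the alkyne carbon with the hydrogen. C5-C7 drops to a single bond, and C7 stands as a ketone carbon between C5 and C6. C6-C3, a triple bond in the alkyne, is a double bond in the product. By reaction energy is meant the difference between the separate, relaxed molecules of the two sides; both levels are run on one set of geometries, from B3LYP-D3(BJ)/def2-SVP; the comparison is of electronic energies in the gas phase. This step's reaction energy is -54.1 kcal/mol at M06-2X/def2-TZVP and -57.5 kcal/mol at ωB97M-V/def2-TZVP; that is a shift of -3.4 kcal/mol. In this class, with 108 steps counted, shifts run from -4.7 kcal/mol to -2.8 kcal/mol in eight cases of ten, with a median of -3.8 kcal/mol; this step, one of those counted, lies inside that span. For a further step in this class, take 3.8 kcal/mol off the value at M06-2X/def2-TZVP, and the result estimates that step's reaction energy at ωB97M-V/def2-TZVP, with a margin of 1.0 kcal/mol, that span's farthest reach from its median; the margin is on the shift between the two levels alone, not on how accurate either level is. Applied to this step, the rule turns -54.1 kcal/mol into -57.9 kcal/mol (less 3.8 kcal/mol); the value computed at ωB97M-V/def2-TZVP is -57.5 kcal/mol; the difference, 0.4 kcal/mol, is inside the margin; taken over unchanged, the value at M06-2X/def2-TZVP would lie 3.4 kcal/mol from the one at ωB97M-V/def2-TZVP.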